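`FC(F)(F)[c:5]1[n:6][n:7][n:9](Cc2ccccc2)[n:8]1`

Two bonds have to break, C5-N6 and N9-N7, and we write them against the step on the board: `FC(F)(F)[c:5]1[n:6][n:7][n:9](Cc2ccccc2)[n:8]1>>FC(F)(F)[C:5]#[N+:8][N-:9]Cc1ccccc1.[N:6]#[N:7]`. No new bond forms between atoms that start apart. Let us read the tetrazole round its ring: five atoms, C5, N6, N7, N9 and N8, with the trifluoromethyl group on C5 and the benzyl group on N9. C5-N8 rises to a triple bond in the drawn product, and N6 and N7 leave as dinitrogen, where N7-N6 is a triple bond. As drawn, N8 carries the plus charge and N9 the minus charge.

The step drawn here, read from left to right, is a loss of dinitrogen from a 2,5-disubstituted tetrazole to a nitrile imine.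

We have one saddle point for this step. It and the minima on both sides were optimised at B3LYP-D3(BJ)/def2-SVP, and every other level here is a single point on those geometries. How high is the barrier at each level? What reaction energy does each level give? And how far does each barrier stand from the one at the geometry's own level?

What follows is electronic energy at B3LYP-D3(BJ)/def2-SVP in the gas phase wherever nothing else is named, with each barrier counted from the minimum at the reactant end of the path. Crossing the saddle point costs the tetrazole a barrier of 44.8 kcal/mol in electronic energy above the minimum at the reactant end of the path at B3LYP-D3(BJ)/def2-SVP in the gas phase. Now the single points, taken name by name. The first one gives the step a barrier of 43.9 kcal/mol in electronic energy above the minimum at the reactant end of the path at B3LYP-D3(BJ)/6-31G(d)//B3LYP-D3(BJ)/def2-SVP in the gas phase. Next on the board comes a barrier of 52.2 kcal/mol in electronic energy above the minimum at the reactant end of the path at M06-2X/def2-TZVP//B3LYP-D3(BJ)/def2-SVP in the gas phase. Then we write a barrier of 52.4 kcal/mol in electronic energy above the minimum at the reactant end of the path at ωB97M-V/def2-TZVP//B3LYP-D3(BJ)/def2-SVP in the gas phase. The last name comes with two basis sets: the step has a barrier of 52.2 kcal/mol in electronic energy above the minimum at the reactant end of the path at ωB97X-D/6-311+G(d,p)//B3LYP-D3(BJ)/def2-SVP in the gas phase, and beside it stands a barrier of 56.0 kcal/mol in electronic energy above the minimum at the reactant end of the path at ωB97X-D/def2-SVP//B3LYP-D3(BJ)/def2-SVP in the gas phase.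

What about the two ends of the path? Across the whole path we note a 22.1 kcal/mol reaction energy in electronic energy between the minima at the two ends of the path at B3LYP-D3(BJ)/def2-SVP in the gas phase, and beside it a 22.4 kcal/mol reaction energy in electronic energy between the minima at the two ends of the path at B3LYP-D3(BJ)/6-31G(d)//B3LYP-D3(BJ)/def2-SVP in the gas phase. The next pair of entries is a 21.2 kcal/mol reaction energy in electronic energy between the minima at the two ends of the path at M06-2X/def2-TZVP//B3LYP-D3(BJ)/def2-SVP in the gas phase and a 23.7 kcal/mol reaction energy in electronic energy between the minima at the two ends of the path at ωB97M-V/def2-TZVP//B3LYP-D3(BJ)/def2-SVP in the gas phase. The board then takes a 24.9 kcal/mol reaction energy in electronic energy between the minima at the two ends of the path at ωB97X-D/6-311+G(d,p)//B3LYP-D3(BJ)/def2-SVP in the gas phase and a 30.6 kcal/mol reaction energy in electronic energy between the minima at the two ends of the path at ωB97X-D/def2-SVP//B3LYP-D3(BJ)/def2-SVP in the gas phase.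

We go back through the barriers in the same order, each against the geometry's own level. Going from B3LYP-D3(BJ)/def2-SVP to B3LYP-D3(BJ)/6-31G(d)//B3LYP-D3(BJ)/def2-SVP, in electronic energy in the gas phase, moves the barrier, counted from the minimum at the reactant end of the path, by 0.9 kcal/mol, which counts as about the same. Next, going from B3LYP-D3(BJ)/def2-SVP to M06-2X/def2-TZVP//B3LYP-D3(BJ)/def2-SVP, in electronic energy in the gas phase, raises the barrier, counted from the minimum at the reactant end of the path, by 7.4 kcal/mol. For the entry after that, going from B3LYP-D3(BJ)/def2-SVP to ωB97M-V/def2-TZVP//B3LYP-D3(BJ)/def2-SVP, in electronic energy in the gas phase, raises the barrier, counted from the minimum at the reactant end of the path, by 7.6 kcal/mol. With the last name, going from B3LYP-D3(BJ)/def2-SVP to ωB97X-D/6-311+G(d,p)//B3LYP-D3(BJ)/def2-SVP, in electronic energy in the gas phase, raises the barrier, counted from the minimum at the reactant end of the path, by 7.4 kcal/mol. The final entry on the board remains, and going from B3LYP-D3(BJ)/def2-SVP to ωB97X-D/def2-SVP//B3LYP-D3(BJ)/def2-SVP, in electronic energy in the gas phase, raises the barrier, counted from the minimum at the reactant end of the path, by 11.2 kcal/mol.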